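`COC(=O)[C:1]#[N+:7][S-:8].O=C(C1CC1)[CH:5]=[CH2:3]`

Let us begin with what is on the board. The sulfur-bearing molecule has a methyl ester group on C1. C1 is triply bonded to N7, which carries the formal positive charge, and S8 is attached to N7 with the formal negative charge. In the other molecule, a carbonyl group bearing a cyclopropane ring sits on C5, and C5 is doubly bonded to C3, a methylene end. Written out, the step is `COC(=O)[C:1]#[N+:7][S-:8].O=C(C1CC1)[CH:5]=[CH2:3]>>COC(=O)[C:1]1=[N:7][S:8][CH2:3][C@@H:5]1C(=O)C1CC1`.

As drawn, from left to right, this step is a 1,3-dipolar cycloaddition of a nitrile sulfide to an alkene.

Two bonds form, C1-C5 and S8-C3. C5-C3 drops to a single bond, and C1-N7 is drawn triple on the left and double on the right. The product as drawn holds a five-membered ring, with the ester group and the ketone on neighbouring ring carbons.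

So how high is the barrier? And when we say "the barrier", which number do we mean? One saddle point can carry several correct numbers, so let us write them in a column and see where each one stands.

For our bookkeeping, the level is ωB97M-V/def2-TZVP//B3LYP-D3(BJ)/def2-SVP in the gas phase and the energies are given in electronic energy, unless something else is named; a barrier is counted from the separated molecules. Our starting number is a 2.1 kcal/mol barrier in electronic energy above the separated molecules at ωB97M-V/def2-TZVP//B3LYP-D3(BJ)/def2-SVP in the gas phase.

Now we go down the column, one term at a time. Zero-point energy is the vibrational energy that a molecule retains in its lowest state at absolute zero. With that term included, we write down a 3.0 kcal/mol barrier in electronic energy with zero-point energy above the separated molecules at ωB97M-V/def2-TZVP//B3LYP-D3(BJ)/def2-SVP in the gas phase.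

Enthalpy is the next entry, and there we have a 2.6 kcal/mol barrier in enthalpy above the separated molecules at ωB97M-V/def2-TZVP//B3LYP-D3(BJ)/def2-SVP in the gas phase.

Free energy comes next, beginning with the harmonic treatment of every mode. Here the column shows a 16.3 kcal/mol barrier in free energy (harmonic, 1 atm) above the separated molecules at ωB97M-V/def2-TZVP//B3LYP-D3(BJ)/def2-SVP in the gas phase. Going from electronic energy to free energy (harmonic, 1 atm) at B3LYP-D3(BJ)/def2-SVP in the gas phase raises the barrier, counted from the separated molecules, by 14.2 kcal/mol.

What happens when we handle the low modes differently? Treating them after Grimme, we write a 17.1 kcal/mol barrier in free energy (low modes after Grimme, 1 atm) above the separated molecules at ωB97M-V/def2-TZVP//B3LYP-D3(BJ)/def2-SVP in the gas phase.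

One choice remains on the board, the standard state. Taken to the molar standard state, the harmonic treatment comes to a 14.4 kcal/mol barrier in free energy (harmonic, 1 M) above the separated molecules at ωB97M-V/def2-TZVP//B3LYP-D3(BJ)/def2-SVP in the gas phase. The same change applied to the Grimme treatment leaves us with a 15.2 kcal/mol barrier in free energy (low modes after Grimme, 1 M) above the separated molecules at ωB97M-V/def2-TZVP//B3LYP-D3(BJ)/def2-SVP in the gas phase.

Where does the step lead? Let us look at the far end of the path, at the closed ring.

The calculation arrives at a reaction energy in electronic energy between the minima at the two ends of the path at ωB97M-V/def2-TZVP//B3LYP-D3(BJ)/def2-SVP in the gas phase that comes to -50.2 kcal/mol.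

We also have a reaction energy in electronic energy between the minima at the two ends of the path at B3LYP-D3(BJ)/def2-SVP in the gas phase that comes to -38.7 kcal/mol.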